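The reactant `CN(C)/[CH:2]=[CH:6]/[O:7][CH2:4]/[CH:5]=[CH:8]\C` is an allyl vinyl ether: an enol ether whose carbon-carbon double bond carries a dimethylamino group at its outer end, joined through oxygen and a methylene group to a cis-configured butenyl double bond. The product `CN(C)[C@H:2]([C@@H:8](C)[CH:5]=[CH2:4])[CH:6]=[O:7]` is an aldehyde with the amino group on the neighbouring carbon and a terminal vinyl group. C2-C8 forms and O7-C4 breaks, within a ring of six reacting atoms, a boat.

The Wiberg bond orders (IAO basis, at B3LYP-D3(BJ)/def2-SVP) of the bonds that change, each at the reactant end of the path, at the transition state and at the product end: C2-C8 0.00, 0.18, 0.94; O7-C4 0.96, 0.31, 0.00; C6-O7 1.02, 1.46, 1.93; C4-C5 1.01, 1.44, 1.97; C2-C6 1.75, 1.38, 0.97; C5-C8 1.92, 1.52, 1.01. O7-C4 is the link between the ether oxygen and the allylic methylene group, and C2-C8 joins the carbon that bears the dimethylamino group to the carbon that bears the methyl group of the butenyl unit; in the calculation, at the transition state O7-C4, which breaks, has gone through 68% of its change in bond order, the most among the bonds that form or break, and C2-C8, which forms, through 19%, the least.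

In e, and once more in the order reactant end of the path, transition state, product end, the labelled atoms bear these IAO charges, at B3LYP-D3(BJ)/def2-SVP: C2 -0.09, -0.07, -0.04; C6 -0.03, 0.10, 0.26; O7 -0.35, -0.43, -0.38; C4 -0.04, -0.20, -0.29; C5 -0.18, -0.16, -0.13; C8 -0.11, -0.11, -0.11. C4 is the methylene carbon bonded to the ether oxygen in the reactant and the terminal carbon of the vinyl group in the product; the largest shift toward negative charge among the labelled atoms on the way to the transition state is C4's: 0.16 e. C6 is the vinyl carbon attached to the ether oxygen, and it is the carbonyl carbon of the aldehyde in the product; among the labelled atoms C6 has become more positive by 0.13 e on the way to the transition state, more than any other. About half of the shift in charge on the labelled atoms is done by the transition state. The Wiberg orders of an atom's own changing bonds, summed at the reactant end of the path, then at the transition state, then at the product end: C4 (O7-C4 and C4-C5): 1.97, 1.75, 1.97, with its lowest value at the transition state; C6 (C6-O7 and C2-C6): 2.77, 2.84, 2.90, with a value at the transition state that is neither its lowest nor its highest by as much as 0.10. For the passage of the allyl vinyl ether through the boat-shaped ring, the computed result is a barrier in electronic energy above the reactant at its lowest located minimum at ωB97M-V/def2-TZVP//B3LYP-D3(BJ)/def2-SVP in the gas phase that comes to 35.0 kcal/mol.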